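`CCC[C:8]#[N+:7][S-:4].C1CC1[CH:9]=[CH2:6]>>CCC[C:8]1=[N:7][S:4][C@@H:9](C2CC2)[CH2:6]1`

`CCC[C:8]#[N+:7][S-:4].CCS[CH:9]=[CH2:6]>>CCC[C:8]1=[N:7][S:4][C@H:9](SCC)[CH2:6]1`

The two reactions shown share their class: either one, taken from left to right as drawn, is a 1,3-dipolar cycloaddition of a nitrile sulfide to an alkene.

The cyclopropyl member and the ethylthio member start from the same nitrile sulfide, `CCC[C:8]#[N+:7][S-:4]`: a propyl chain on C8, a triple bond from C8 to N7, and S4 at the end of the chain, with a positive charge drawn on N7 and a negative one on S4. Its partner on the left-hand side is in each case an alkene with a double bond between C9 and the methylene end C6. On the right-hand side of each member stands one molecule, built around a five-membered ring. That ring runs C8, N7, S4, C9, C6 and back to C8. The right-hand side has two bonds that the left-hand side lacks: C8-C6 and S4-C9. C8-N7 is drawn double there, and C6-C9 drops to a single bond. The drawn charges on N7 and S4 are gone. Every pair of atoms bonded on the left-hand side is still bonded on the right-hand side. The one group that changes is the group on C9: a three-membered carbon ring in the cyclopropyl member, and an ethyl chain joined through its own sulfur atom in the ethylthio member. On the left-hand side this group sits directly on the alkene carbon C9. On the right-hand side it sits directly on the ring carbon C9, which is bonded to S4 and C6.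

Lower means further towards the negative; at 1.0 kcal/mol or less apart, two reaction energies are too close to call; the reaction energies compared are electronic ones, from the single level B3LYP-D3(BJ)/def2-SVP; both reaction energies are defined alike: the difference between the separate, relaxed molecules of the two sides, with the left-hand side subtracted; the structures of reactants and products were optimised once, in the gas phase, and both media use them.

The reaction energies in the gas phase are -43.8 kcal/mol (the cyclopropyl member) and -45.2 kcal/mol (the ethylthio member); the difference comes to 1.4 kcal/mol, and the lower value belongs to the ethylthio member.

Taken in a conductor-like polarizable continuum model of toluene, the reaction energy is -42.5 kcal/mol in the cyclopropyl member's case and -43.6 kcal/mol in the ethylthio member's; the two differ by 1.1 kcal/mol, with the ethylthio member the lower.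

On paper, the ethylthio member's reaction forwards and the cyclopropyl member's backwards add up to an exchange, whose energy is the ethylthio member's reaction energy less the cyclopropyl member's.

The step from the gas phase to the conductor-like model of toluene changes the reaction energy of the cyclopropyl member by +1.3 kcal/mol and that of the ethylthio member by +1.6 kcal/mol; with its sign, the difference is -1.4 kcal/mol before and -1.1 kcal/mol after the change, 0.3 kcal/mol apart.

Within the class (1,131 counted pairs from 621 reactions), a pair's difference changes by a median of 0.4 kcal/mol, against 1.4 kcal/mol for a reaction energy alone, both as sizes; in eight pairs out of ten the change is 0.8 kcal/mol or less; 879 pairs can be ranked in the gas phase, and in the conductor-like model of toluene the ranking is unchanged in 854, reversed in 1 and lost, as too close, in 24; that count includes this pair.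

For one more pair from the class, estimate the difference in the conductor-like model of toluene by the one in the gas phase; eight times out of ten the two lie within 0.8 kcal/mol; the ranking is kept in 854 of 879 ranked pairs; the 0.4 kcal/mol of a difference compares with 1.4 kcal/mol for a reaction energy on its own: at least double; whether the continuum model is right in itself, these counts do not say.

The rule, applied to this pair, misses by 0.3 kcal/mol, within the 0.8 kcal/mol allowed; and the ethylthio member keeps the lower reaction energy from the gas phase to the conductor-like model of toluene.

How often such an estimate holds was counted on some computed cases of the class; for further cases it may hold less often.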